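The bonds to be made in `[N-:2]=[N+:4]=[O:7].C=CC[CH:5]=[CH2:1]>>C=CC[C@@H:5]1[O:7][N:4]=[N:2][CH2:1]1` are O7-C5 and N2-C1. As drawn, from left to right, this step is a 1,3-dipolar cycloaddition of nitrous oxide to an alkene. Nitrous oxide, `[N-:2]=[N+:4]=[O:7]`, is an open chain of three atoms with N4 at its centre; N2 carries a formal negative charge, N4 a formal positive charge, and O7 none. The other reactant, `C=CC[CH:5]=[CH2:1]`, is a chain of five carbons with a double bond at each end, and the one that reacts is C5-C1. C1 is a methylene end with two hydrogens, and C5 carries one hydrogen and an allyl group. No bond breaks outright: O7-N4 drops to a single bond, and C5-C1 drops to a single bond. The product, `C=CC[C@H:5]1[CH2:1][N:2]=[N:4][O:7]1`, is one neutral molecule with a five-membered ring of C5, O7, N4, N2 and C1 and a double bond between N4 and N2. It has no formal charges, and C5 is a stereocentre in it. Only the level of the energy changes: the geometries are those of B3LYP-D3(BJ)/def2-SVP; each reaction energy is taken between the separate, relaxed molecules of the two sides; the comparison is of electronic energies in the gas phase. From M06-2X/def2-TZVP to ωB97M-V/def2-TZVP this step's reaction energy goes from -12.8 kcal/mol to -14.3 kcal/mol: the reaction energy shifts by -1.5 kcal/mol. Over 152 counted steps of this class, the same change of level shifts the reaction energy by -2.5 kcal/mol in the median, by -3.0 kcal/mol to -1.8 kcal/mol in eight of ten; among those counted, this step lies over that span. For a further step in this class, the estimate of the reaction energy at ωB97M-V/def2-TZVP is the value at M06-2X/def2-TZVP less 2.5 kcal/mol, give or take 0.7 kcal/mol (how far the span above reaches from its median); the margin is on the shift between the two levels alone, not on how accurate either level is. Worked on this step, -12.8 kcal/mol less 2.5 kcal/mol makes -15.3 kcal/mol; the calculation at ωB97M-V/def2-TZVP has -14.3 kcal/mol, a gap of 1.0 kcal/mol, outside the margin.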